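`FC(F)(F)[C:6]#[C:4][CH2:9][O:3][S:2]Cc1ccccc1`

The trifluoromethyl group sits on C6, one end of the alkyne, and the other alkyne carbon C4 carries the methylene carbon C9. C9 is bonded to O3, O3 is bonded to S2, and S2 bears a benzyl group. The step is drawn as `FC(F)(F)[C:6]#[C:4][CH2:9][O:3][S:2]Cc1ccccc1>>FC(F)(F)[C:6](=[C:4]=[CH2:9])[S@:2](Cc1ccccc1)=[O:3]`. As drawn, from left to right, this step is a [2,3]-sigmatropic rearrangement of a propargylic sulfenate to an allenyl sulfoxide. As drawn, C6-S2 forms and C9-O3 breaks. C4-C9 rises to a double bond, O3-S2 rises to a double bond, and the triple bond C6-C4 becomes a double bond. At the transition state the reacting atoms S2, O3, C9, C4 and C6 form a ring of five atoms.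

The forecaster reasoned that bond making and bond breaking should run in a single charge-neutral event with no high-energy intermediate. It reasoned that the trifluoromethyl group should pull electron density out of the alkyne and make C6 the electrophilic end, though that choice of end is probably mistaken, as such a group normally makes the far carbon, C4, the electrophilic one. That pull was expected to ease the approach of sulfur and to give a barrier lower than for an unactivated propargyl sulfenate. The forecaster argued that a weak sulfur-oxygen single bond should give way to a much stronger sulfoxide bond. It judged that this gain should outweigh the cost of forming an allene, and that the product should lie below the reactant.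

Energies are given in electronic energy at ωB97M-V/def2-TZVP//B3LYP-D3(BJ)/def2-SVP in the gas phase, unless something else is named, and a barrier is counted from the reactant at its lowest located minimum. The step has a 13.9 kcal/mol barrier in electronic energy above the reactant at its lowest located minimum at ωB97M-V/def2-TZVP//B3LYP-D3(BJ)/def2-SVP in the gas phase. The blind forecast of 15.0 kcal/mol for the barrier in electronic energy above the reactant at its lowest located minimum at ωB97M-V/def2-TZVP//B3LYP-D3(BJ)/def2-SVP in the gas phase was 1.1 kcal/mol too high, which counts as a hit. The same saddle point also has a 13.3 kcal/mol barrier in electronic energy above the minimum at the reactant end of the path at ωB97M-V/def2-TZVP//B3LYP-D3(BJ)/def2-SVP in the gas phase.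

The geometries can stay fixed while the level of theory changes. With the saddle point and the minima on both sides kept as optimised at B3LYP-D3(BJ)/def2-SVP, the barrier in electronic energy above the reactant at its lowest located minimum in the gas phase comes to 15.2 kcal/mol at B3LYP-D3(BJ)/def2-SVP, 18.5 kcal/mol at M06-2X/6-31G(d), 16.5 kcal/mol at M06-2X/def2-TZVP, 17.6 kcal/mol at ωB97X-D/6-311+G(d,p) and 13.9 kcal/mol at ωB97M-V/def2-TZVP. In electronic energy in the gas phase, the change from B3LYP-D3(BJ)/def2-SVP to M06-2X/6-31G(d)//B3LYP-D3(BJ)/def2-SVP raises the barrier, counted from the reactant at its lowest located minimum, by 3.3 kcal/mol. In the same way, in electronic energy in the gas phase, the change from B3LYP-D3(BJ)/def2-SVP to M06-2X/def2-TZVP//B3LYP-D3(BJ)/def2-SVP raises the barrier, counted from the reactant at its lowest located minimum, by 1.3 kcal/mol. For the remaining functional, in electronic energy in the gas phase, the change from B3LYP-D3(BJ)/def2-SVP to ωB97X-D/6-311+G(d,p)//B3LYP-D3(BJ)/def2-SVP raises the barrier, counted from the reactant at its lowest located minimum, by 2.4 kcal/mol.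

What remains is where the step leads. The step ends with a reaction energy of -8.8 kcal/mol in electronic energy between the minima at the two ends of the path at ωB97M-V/def2-TZVP//B3LYP-D3(BJ)/def2-SVP in the gas phase. Beside it stands a reaction energy of -1.2 kcal/mol in electronic energy between the minima at the two ends of the path at B3LYP-D3(BJ)/def2-SVP in the gas phase. The calculation also gives a reaction energy of -8.3 kcal/mol in electronic energy between the separate, relaxed molecules of the two sides at ωB97M-V/def2-TZVP//B3LYP-D3(BJ)/def2-SVP in the gas phase. The blind forecast of -27.0 kcal/mol for the reaction energy in electronic energy between the separate, relaxed molecules of the two sides at ωB97M-V/def2-TZVP//B3LYP-D3(BJ)/def2-SVP in the gas phase was 18.7 kcal/mol too low.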